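As drawn, the nitrile oxide `C[Si](C)(C)[C:5]#[N+:4][O-:1]` carries a trimethylsilyl group on C5, which is joined through N4 to the terminal oxygen O1. The alkyne `COC(=O)[C:6]#[C:2]C(F)(F)F` bears the trifluoromethyl group on C2 and the methyl ester group on C6. In the product `COC(=O)[c:6]1[o:1][n:4][c:5]([Si](C)(C)C)[c:2]1C(F)(F)F` a five-membered ring contains all of these atoms. Two bonds form, C5-C2 and O1-C6, so the silyl and trifluoromethyl groups end on neighbouring ring carbons, and the ester group ends on the carbon next to the ring oxygen.

The forecaster reasoned that an alkyne carrying both an ester and a trifluoromethyl group would offer a small orbital gap to the dipole, which should keep the barrier down. It expected the meeting of the silyl and trifluoromethyl groups at the new carbon-carbon bond to add something to that barrier. For the reaction energy, the forecaster argued that trading pi bonds and a weak dipole for two sigma bonds in a heteroaromatic ring should release a great deal of energy. It thought that the two neighbouring substituents in the product would take a little of this back.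

A convention is needed for the energies: what follows is electronic energy at ωB97M-V/def2-TZVP on geometries from B3LYP-D3(BJ)/def2-SVP in the gas phase wherever nothing else is named, with each barrier counted from the separated molecules. In that setting the calculation finds a barrier in electronic energy above the separated molecules at ωB97M-V/def2-TZVP//B3LYP-D3(BJ)/def2-SVP in the gas phase that comes to 13.3 kcal/mol. On the height of the saddle point, the blind forecast of 12.0 kcal/mol for the barrier in electronic energy above the separated molecules at ωB97M-V/def2-TZVP//B3LYP-D3(BJ)/def2-SVP in the gas phase lies 1.3 kcal/mol under the calculated value and counts as a hit. The product side is described by a reaction energy in electronic energy between the separate, relaxed molecules of the two sides at ωB97M-V/def2-TZVP//B3LYP-D3(BJ)/def2-SVP in the gas phase that comes to -75.7 kcal/mol. The blind forecast of -62.0 kcal/mol for the reaction energy in electronic energy between the separate, relaxed molecules of the two sides at ωB97M-V/def2-TZVP//B3LYP-D3(BJ)/def2-SVP in the gas phase lies 13.7 kcal/mol over the calculated value.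

The starting point of the count is the next matter. The two partners form a complex on the way to the saddle point, and from it the same saddle point shows a barrier in electronic energy above the complex of the two partners at ωB97M-V/def2-TZVP//B3LYP-D3(BJ)/def2-SVP in the gas phase that comes to 19.4 kcal/mol. At the level of the geometries themselves, counted from the complex of the two partners the barrier in electronic energy at B3LYP-D3(BJ)/def2-SVP in the gas phase is 9.4 kcal/mol higher than counted from the separated molecules. Keep basis-set superposition in mind: with a double-zeta basis, partners that sit close use each other's basis functions, so the complex and the saddle point both come out a few kcal/mol too low relative to the separated molecules.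

Next comes the level of theory, with the geometries kept as they are: the barrier in electronic energy above the separated molecules in the gas phase, always with the saddle point and the minima on both sides as optimised at B3LYP-D3(BJ)/def2-SVP, comes to 7.8 kcal/mol at B3LYP-D3(BJ)/def2-SVP, 13.1 kcal/mol at M06-2X/6-311+G(d,p), 14.2 kcal/mol at ωB97X-D/6-311+G(d,p), 12.3 kcal/mol at ωB97X-D/def2-SVP and 13.3 kcal/mol at ωB97M-V/def2-TZVP. Against the geometry's own level the shifts can be quoted singly; going from B3LYP-D3(BJ)/def2-SVP to ωB97X-D/def2-SVP//B3LYP-D3(BJ)/def2-SVP, in electronic energy in the gas phase, raises the barrier, counted from the separated molecules, by 4.5 kcal/mol. With another functional and basis, going from B3LYP-D3(BJ)/def2-SVP to M06-2X/6-311+G(d,p)//B3LYP-D3(BJ)/def2-SVP, in electronic energy in the gas phase, raises the barrier, counted from the separated molecules, by 5.3 kcal/mol. Likewise, going from B3LYP-D3(BJ)/def2-SVP to ωB97X-D/6-311+G(d,p)//B3LYP-D3(BJ)/def2-SVP, in electronic energy in the gas phase, raises the barrier, counted from the separated molecules, by 6.4 kcal/mol.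

The medium remains, treated by continuum models. For toluene, going from the gas phase to a conductor-like polarizable continuum model of toluene at B3LYP-D3(BJ)/def2-SVP, in electronic energy, moves the barrier, counted from the separated molecules, by 0.8 kcal/mol, which counts as about the same, and going from the gas phase to the SMD (solvation model based on density) continuum model of toluene at B3LYP-D3(BJ)/def2-SVP, in electronic energy, moves the barrier, counted from the separated molecules, by 0.8 kcal/mol, which counts as about the same. For acetonitrile, going from the gas phase to the SMD (solvation model based on density) continuum model of acetonitrile at B3LYP-D3(BJ)/def2-SVP, in electronic energy, moves the barrier, counted from the separated molecules, by 0.8 kcal/mol, which counts as about the same. With the other model of that solvent, going from the gas phase to a conductor-like polarizable continuum model of acetonitrile at B3LYP-D3(BJ)/def2-SVP, in electronic energy, raises the barrier, counted from the separated molecules, by 1.4 kcal/mol.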